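Which of the two molecules gives electrons as a carbon-sulfur double bond is taken into a new ring, and what does the step cost?

The step is drawn as `Cl[C:1]1=[CH:5]C[CH:7]=[CH:3]1.C[CH:4]=[S:2]>>C[C@H:4]1[C@H:5]2C[C@H:7]([CH:3]=[C:1]2Cl)[S:2]1`. The step drawn here, read from left to right, is a hetero-Diels-Alder reaction of a diene with a thiocarbonyl compound. Partner A is `Cl[C:1]1=[CH:5]C[CH:7]=[CH:3]1`, which bears C1, C3, C5 and C7, and partner B is `C[CH:4]=[S:2]`, which bears S2 and C4.

Partner A is a ring of five carbons with two double bonds, C1=C5 and C3=C7, and C1 bears the chlorine. The ring methylene links C5 to C7, the two ends of the diene. Partner B carries a methyl group on C4. Two bonds form, C5-C4 and C7-S2. C4-S2, C5-C1 and C3-C7 each drop to a single bond, and C1-C3 rises to a double bond. How far along are these changes at the transition state, and where does it lie between reactant and product?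

The reacting atoms there form a ring of six atoms, and the methyl group gives the arrangement as exo. The saddle point shows C5-C4 at 2.21 Å and C7-S2 at 2.64 Å at the transition state. The path ends with C5-C4 at 1.57 Å at the product end of the path and C7-S2 at 1.89 Å. To measure progress, note that by bond order is meant the Wiberg bond order in the IAO basis, by charge the IAO charge, at B3LYP-D3(BJ)/def2-SVP. At the saddle point we find C5-C4 with a bond order of 0.36 at the transition state and C7-S2 with a bond order of 0.26. Partner B's own bond appears as C4-S2 with a bond order of 1.52. On average the two forming bonds stand at 32% of their change in bond order, and the transition state is early. In the calculation, the path has a single stage.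

From here on, energies are given in free energy (harmonic, 1 atm) at ωB97M-V/def2-TZVP//B3LYP-D3(BJ)/def2-SVP in the gas phase and a barrier is counted from the separated molecules, unless something else is named. Which way do electrons go? Of the two orbital pairings, the gap from the HOMO of partner A to the LUMO of partner B at B3LYP-D3(BJ)/def2-SVP, 4.1 eV, is smaller than the gap from the HOMO of partner B to the LUMO of partner A at B3LYP-D3(BJ)/def2-SVP, 5.1 eV. On partner B, the calculation has S2 with a charge of -0.05 e at the reactant end of the path and S2 with a charge of -0.13 e at the transition state. On partner A, the path shows C5 with a charge of -0.17 e at the reactant end of the path and C5 with a charge of -0.13 e at the transition state.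

What does it cost to bend each partner into shape? Here, the electronic distortion energy of partner A at B3LYP-D3(BJ)/def2-SVP in the gas phase, 10.6 kcal/mol, is larger than that of partner B, 7.1 kcal/mol. Set against this cost is an electronic interaction energy of -17.1 kcal/mol between the two distorted partners at the transition state at B3LYP-D3(BJ)/def2-SVP in the gas phase.

How high is the step, and where does it end? The climb comes out as a 21.4 kcal/mol barrier in free energy (harmonic, 1 atm) above the separated molecules at ωB97M-V/def2-TZVP//B3LYP-D3(BJ)/def2-SVP in the gas phase. The calculation closes the step with a reaction energy of -14.1 kcal/mol in free energy (harmonic, 1 atm) between the separate, relaxed molecules of the two sides at ωB97M-V/def2-TZVP//B3LYP-D3(BJ)/def2-SVP in the gas phase.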